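The bonds to be made and broken stand in `C[CH:4](C)[NH:7][C:6](C)(C)[CH:3](C)C>>C[C:4](C)=[NH+:7][C-:6](C)C.C[CH2:3]C`: C3-H4 forms, C6-C3 breaks and C4-H4 breaks. Read off the drawing, H4 leaves C4 and ends on C3, and C3 departs with it in a separate molecule. The other product keeps C4, N7 and C6 in one chain. C4-N7 rises to a double bond there, with a formal positive charge on N7 and a formal negative charge on C6.

What has to be known before any height for this step can be trusted? At the saddle point the reacting atoms form a ring of five atoms; that structure and the minima on both sides were optimised at B3LYP-D3(BJ)/def2-SVP. Every other level here is a single point on those geometries. How much, then, does the barrier depend on the level chosen? Does the reaction energy depend on it as well? Each number has to be read with its level attached. Energies are given in electronic energy at B3LYP-D3(BJ)/def2-SVP in the gas phase, unless something else is named, and a barrier is counted from the minimum at the reactant end of the path.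

Take B3LYP/def2-SVP to begin with. In the calculation, set against B3LYP-D3(BJ)/def2-SVP, B3LYP/def2-SVP//B3LYP-D3(BJ)/def2-SVP moves the barrier, counted from the minimum at the reactant end of the path, by 0.7 kcal/mol, which counts as about the same, both in electronic energy in the gas phase. The next level, ωB97M-V/def2-TZVP, changes functional and basis set alike. On the computed energies, set against B3LYP-D3(BJ)/def2-SVP, ωB97M-V/def2-TZVP//B3LYP-D3(BJ)/def2-SVP raises the barrier, counted from the minimum at the reactant end of the path, by 11.1 kcal/mol, both in electronic energy in the gas phase.

A shift is a difference; the heights themselves come next. As computed, on the geometries optimised at B3LYP-D3(BJ)/def2-SVP, the saddle point's and those of the minima on both sides, the barrier in electronic energy above the minimum at the reactant end of the path in the gas phase comes to 72.6 kcal/mol at B3LYP-D3(BJ)/def2-SVP, 71.9 kcal/mol at B3LYP/def2-SVP and 83.6 kcal/mol at ωB97M-V/def2-TZVP.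

One question remains open: how far apart do the two ends of the path lie at each level? The calculation arrives at a reaction energy in electronic energy between the minima at the two ends of the path at B3LYP-D3(BJ)/def2-SVP in the gas phase that comes to 38.3 kcal/mol. Next comes a reaction energy in electronic energy between the minima at the two ends of the path at B3LYP/def2-SVP//B3LYP-D3(BJ)/def2-SVP in the gas phase that comes to 34.2 kcal/mol. The remaining level yields a reaction energy in electronic energy between the minima at the two ends of the path at ωB97M-V/def2-TZVP//B3LYP-D3(BJ)/def2-SVP in the gas phase that comes to 49.5 kcal/mol.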